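What happens between these two molecules, atom by atom, and how far does the computed barrier of the step shift?

Let us take it from the drawing: `C/[N+:2]([O-:8])=[CH:5]/C1CC1.N#CC[CH:3]=[CH2:4]>>C[N:2]1[O:8][CH2:4][C@H:3](CC#N)[C@H:5]1C1CC1`.

The step drawn here, read from left to right, is a 1,3-dipolar cycloaddition of a nitrone to an alkene.

Start with what sits at the reacting atoms. In the nitrone, N2 carries a methyl group and the positive formal charge, and O8, bonded to N2, carries the negative one. C5 is double-bonded to N2 and bears one hydrogen and a cyclopropyl group. In the alkene, C3 is double-bonded to C4. C3 bears one hydrogen and a cyanomethyl group, and C4 is a methylene end. Two bonds form: C5-C3 joins the nitrone's carbon to the alkene carbon with the cyanomethyl group, and O8-C4 joins the nitrone's oxygen to the methylene end. C5-N2 drops to a single bond, and C3-C4 drops to a single bond. The product carries no formal charges. Its five-membered ring runs N2, O8, C4, C3, C5, with C5 bonded back to N2, and C3 and C5 are stereocentres in it.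

Every barrier here is an electronic energy at B3LYP-D3(BJ)/def2-SVP; the geometries are those optimised in the gas phase, and a solvent model enters by single-point energies on them; every barrier is taken from the separated molecules. For this step the calculation gives a barrier of 12.6 kcal/mol in a conductor-like polarizable continuum model of acetonitrile and of 12.0 kcal/mol in the SMD (solvation model based on density) continuum model of acetonitrile; the shift with the change of model is -0.6 kcal/mol. In the class as counted, 513 steps, the barrier shifts by a median of -0.6 kcal/mol, in eight of ten steps by -1.0 kcal/mol to -0.1 kcal/mol; this step, itself counted, lies within that span. With a further step of the class in view, the class's rule gives that step's barrier in the SMD model of acetonitrile as the one in the conductor-like model of acetonitrile less 0.6 kcal/mol; the margin on that is 0.5 kcal/mol, the span's greatest distance from the median; no error of a continuum model is in that margin, only the spread of the shift; more than half of the median shift is margin here (0.5 kcal/mol of 0.6 kcal/mol): the direction carries to a further step, the size much less so. For the step at hand, 12.6 kcal/mol less 0.6 kcal/mol gives 12.0 kcal/mol, the very value computed in the SMD model of acetonitrile, to the tenth; the barrier in the conductor-like model of acetonitrile, left as it is, lies 0.6 kcal/mol from the value computed in the SMD model of acetonitrile.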